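Two reactions to keep side by side, the 3,5-difluorophenyl member and then the 4-chlorophenyl member: `Fc1cc(F)cc([C:4](=[O:8])[CH2:1][B:7]2OCCCO2)c1>>Fc1cc(F)cc([C:4]([O:8][B:7]2OCCCO2)=[CH2:1])c1` and `Clc1ccc([C:4](=[O:8])[CH2:1][B:7]2OCCCO2)cc1>>Clc1ccc([C:4]([O:8][B:7]2OCCCO2)=[CH2:1])cc1`.

Read from left to right, both reactions drawn here are of one class: each is a 1,3-shift of boron from carbon to oxygen in an alpha-boryl ketone.

The reacting core is the same in both. Each reactant is a ketone: C4 is double-bonded to O8 and single-bonded to the methylene carbon C1, and C1 carries the boron atom B7. Besides C1, B7 is bonded to two oxygens of a ring. That boron-bearing ring is six-membered, with one boron, two oxygens and three carbons in a row, and it comes through both reactions as drawn unchanged. In each reaction, B7-O8 forms and B7-C1 breaks. C1-C4 rises to a double bond and C4-O8 drops to a single bond. B7 has three bonds on either side of the arrow.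

The one thing that differs is the aryl group sitting directly on C4. Its bond to C4 stays single as drawn. The 3,5-difluorophenyl member has two fluorines, each meta to the ring carbon bonded to C4. The 4-chlorophenyl member has one chlorine, para to that ring carbon. The halogens therefore stand on ring carbons that carry no label, two ring bonds from that carbon for each fluorine and three for the chlorine.

Each product has a terminal methylene C1 double-bonded to C4, and C4 carries the aryl group and O8, with O8 now bonded to B7.

Each structure is the one optimised at B3LYP-D3(BJ)/def2-SVP, whatever the level of its energy; either member's barrier starts from the reactant at its lowest located minimum; the barriers are given in electronic energy, in the gas phase; no lower barrier is named where the two lie within 1.0 kcal/mol.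

At B3LYP-D3(BJ)/def2-SVP the calculation gives 28.7 kcal/mol for the 3,5-difluorophenyl member and 27.2 kcal/mol for the 4-chlorophenyl member, a gap of 1.5 kcal/mol with the 4-chlorophenyl member as the lower.

At ωB97M-V/def2-TZVP the barrier is 27.3 kcal/mol for the 3,5-difluorophenyl member and 25.8 kcal/mol for the 4-chlorophenyl member: the two lie 1.5 kcal/mol apart, and the 4-chlorophenyl member has the lower barrier.

Set against B3LYP-D3(BJ)/def2-SVP, ωB97M-V/def2-TZVP moves the 3,5-difluorophenyl member's barrier by -1.4 kcal/mol and the 4-chlorophenyl member's by -1.4 kcal/mol: taken as the 4-chlorophenyl member's barrier less the 3,5-difluorophenyl member's, the gap is -1.5 kcal/mol before the change and after, the same to the tenth.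

Across 30 counted pairs of 35 reactions in this class, 1.3 kcal/mol is the median size of a barrier's move and 0.5 kcal/mol that of a gap's; eight of ten gaps move by 0.9 kcal/mol or less; of the 23 pairs whose gap is called at B3LYP-D3(BJ)/def2-SVP, the order at ωB97M-V/def2-TZVP is the same in 21, the reverse in none and too close to call in 2; the class's count takes in this pair too.

Turning to a further pair of the class, the gap at ωB97M-V/def2-TZVP is usually found within 0.9 kcal/mol of the gap at B3LYP-D3(BJ)/def2-SVP; a barrier by itself moves by 1.3 kcal/mol in the median, at least twice as far as a gap (0.5 kcal/mol); what is counted is what the change of level does to a pair's gap, not the error of either level.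

This pair's gap moves by 0.0 kcal/mol, within the allowance of 0.9 kcal/mol; and the order stands: the lower barrier is the 4-chlorophenyl member's at B3LYP-D3(BJ)/def2-SVP and at ωB97M-V/def2-TZVP.

How often such an estimate holds was counted on some computed cases of the class; for further cases it may hold less often.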